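I begin with the reactant, `C[N:1]([Cl:4])[B-:2]1([c:7]2cccc(C#N)c2)OCCO1`. N1 carries a methyl group and Cl4. N1 is also bonded to B2. B2 is formally anionic and holds four groups: N1, the aryl carbon C7 and two oxygens. The two oxygens belong to a five-membered ring. The aryl ring bears a cyano group meta to C7. So I have a chlorine on nitrogen and an aryl group on the neighbouring boron.

Now the whole step as drawn: `C[N:1]([Cl:4])[B-:2]1([c:7]2cccc(C#N)c2)OCCO1>>C[N:1]([B:2]1OCCO1)[c:7]1cccc(C#N)c1.[Cl-:4]`. Three bonds change. C7-N1 forms, C7-B2 breaks and N1-Cl4 breaks. B2 ends with three groups: N1 and the two oxygens. Chloride stands apart as an ion.

As drawn, from left to right, this step is a shift of carbon from boron to nitrogen with loss of chloride.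

Before any number, I listen to the forecaster. The forecaster reasoned that the anionic boron would drive the shift of carbon. It argued that the nitrogen-chlorine bond would be weak and chloride a good leaving group. The forecaster thought that a tetracoordinate boron would be eager to shed a substituent. The two ring oxygens were expected to help the emerging trigonal boron. The meta cyano group was expected to slow the shift a little. The forecaster concluded that the barrier should stay low. The forecaster expected a strong release of energy over the whole step. It reasoned that a strong carbon-nitrogen bond would replace a weak nitrogen-chlorine bond and a moderate carbon-boron bond. It reasoned that the charge should end on a solvated chloride.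

Now I need a number, and I must say what it means. I fix the terms once: unless something else is named, an energy here is an electronic energy at ωB97M-V/def2-TZVP on geometries from B3LYP-D3(BJ)/ma-def2-SVP (with p functions on hydrogen) in a conductor-like polarizable continuum model of tetrahydrofuran and a barrier is counted from the reactant at its lowest located minimum; the geometries were optimised in that medium too. Then the height of the saddle point. The calculation finds a 22.9 kcal/mol barrier in electronic energy above the reactant at its lowest located minimum at ωB97M-V/def2-TZVP//B3LYP-D3(BJ)/ma-def2-SVP (with p functions on hydrogen) in a conductor-like polarizable continuum model of tetrahydrofuran.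

The blind forecast of 11.0 kcal/mol for the barrier in electronic energy above the reactant at its lowest located minimum at ωB97M-V/def2-TZVP//B3LYP-D3(BJ)/ma-def2-SVP (with p functions on hydrogen) in a conductor-like polarizable continuum model of tetrahydrofuran lies 11.9 kcal/mol under the calculated value.

I commit to that as my reference and go through the kinds of energy in order. Zero-point energy comes next, and I write down a 21.8 kcal/mol barrier in electronic energy with zero-point energy above the reactant at its lowest located minimum at ωB97M-V/def2-TZVP//B3LYP-D3(BJ)/ma-def2-SVP (with p functions on hydrogen) in a conductor-like polarizable continuum model of tetrahydrofuran. Enthalpy brings me to a 22.0 kcal/mol barrier in enthalpy above the reactant at its lowest located minimum at ωB97M-V/def2-TZVP//B3LYP-D3(BJ)/ma-def2-SVP (with p functions on hydrogen) in a conductor-like polarizable continuum model of tetrahydrofuran. Free energy comes after that, with a 21.5 kcal/mol barrier in free energy (harmonic, 1 atm) above the reactant at its lowest located minimum at ωB97M-V/def2-TZVP//B3LYP-D3(BJ)/ma-def2-SVP (with p functions on hydrogen) in a conductor-like polarizable continuum model of tetrahydrofuran. The treatment of the low modes is my next choice, and it gives a 21.5 kcal/mol barrier in free energy (low modes after Grimme, 1 atm) above the reactant at its lowest located minimum at ωB97M-V/def2-TZVP//B3LYP-D3(BJ)/ma-def2-SVP (with p functions on hydrogen) in a conductor-like polarizable continuum model of tetrahydrofuran. A standard state fixes the pressure or concentration to which every dissolved species is referred when its free energy is quoted. At the molar standard I write a 21.5 kcal/mol barrier in free energy (harmonic, 1 M) above the reactant at its lowest located minimum at ωB97M-V/def2-TZVP//B3LYP-D3(BJ)/ma-def2-SVP (with p functions on hydrogen) in a conductor-like polarizable continuum model of tetrahydrofuran. Both choices at once give a 21.5 kcal/mol barrier in free energy (low modes after Grimme, 1 M) above the reactant at its lowest located minimum at ωB97M-V/def2-TZVP//B3LYP-D3(BJ)/ma-def2-SVP (with p functions on hydrogen) in a conductor-like polarizable continuum model of tetrahydrofuran.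

Next question: what does the method do? One set of structures, the saddle point and the minima on both sides as optimised at B3LYP-D3(BJ)/ma-def2-SVP (with p functions on hydrogen), gives a barrier in electronic energy above the reactant at its lowest located minimum in a conductor-like polarizable continuum model of tetrahydrofuran of 12.9 kcal/mol at B3LYP-D3(BJ)/ma-def2-SVP (with p functions on hydrogen), 15.6 kcal/mol at B3LYP-D3(BJ)/def2-TZVP, 23.8 kcal/mol at M06-2X/def2-TZVP and 22.9 kcal/mol at ωB97M-V/def2-TZVP.

Last comes the medium, which I take in three turns. Going from the gas phase to a conductor-like polarizable continuum model of dichloromethane at B3LYP-D3(BJ)/ma-def2-SVP (with p functions on hydrogen), both on the geometries optimised in a conductor-like polarizable continuum model of tetrahydrofuran, in electronic energy, lowers the barrier, counted from the reactant at its lowest located minimum, by 6.9 kcal/mol. Going from the gas phase to a conductor-like polarizable continuum model of tetrahydrofuran at B3LYP-D3(BJ)/ma-def2-SVP (with p functions on hydrogen), both on the geometries optimised in a conductor-like polarizable continuum model of tetrahydrofuran, in electronic energy, lowers the barrier, counted from the reactant at its lowest located minimum, by 6.6 kcal/mol. Going from the gas phase to a conductor-like polarizable continuum model of water at B3LYP-D3(BJ)/ma-def2-SVP (with p functions on hydrogen), both on the geometries optimised in a conductor-like polarizable continuum model of tetrahydrofuran, in electronic energy, lowers the barrier, counted from the reactant at its lowest located minimum, by 8.1 kcal/mol.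

That leaves where the step leads. The step ends at a reaction energy of -72.8 kcal/mol in electronic energy between the minima at the two ends of the path at B3LYP-D3(BJ)/ma-def2-SVP (with p functions on hydrogen) in a conductor-like polarizable continuum model of tetrahydrofuran. The path shows a reaction energy of -63.9 kcal/mol in electronic energy between the minima at the two ends of the path at ωB97M-V/def2-TZVP//B3LYP-D3(BJ)/ma-def2-SVP (with p functions on hydrogen) in a conductor-like polarizable continuum model of tetrahydrofuran. The separate molecules give a reaction energy of -59.2 kcal/mol in electronic energy between the separate, relaxed molecules of the two sides at ωB97M-V/def2-TZVP//B3LYP-D3(BJ)/ma-def2-SVP (with p functions on hydrogen) in a conductor-like polarizable continuum model of tetrahydrofuran.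

The blind forecast of -50.0 kcal/mol for the reaction energy in electronic energy between the separate, relaxed molecules of the two sides at ωB97M-V/def2-TZVP//B3LYP-D3(BJ)/ma-def2-SVP (with p functions on hydrogen) in a conductor-like polarizable continuum model of tetrahydrofuran lies 9.2 kcal/mol over the calculated value.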